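In `[CH:8]#[N+:3][CH2-:7].CS[C:6](C)=[CH2:2]>>CS[C@@:6]1(C)[CH2:7][N:3]=[CH:8][CH2:2]1` two bonds have to be made, C8-C2 and C7-C6, and no bond has to be broken. The step drawn here, read from left to right, is a 1,3-dipolar cycloaddition of a nitrile ylide to an alkene.

What does each molecule bring to the reacting atoms? In the nitrile ylide `[CH:8]#[N+:3][CH2-:7]`, C8 carries one hydrogen and a triple bond to N3. N3 bears the formal positive charge, and C7, a methylene end, bears the formal negative charge.

What stands on the alkene? In `[CH2:2]=[C:6](C)SC`, the terminal methylene carbon C2 is doubly bonded to C6, and C6 carries a methyl group and a methylthio group. C2-C6 drops to a single bond.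

What ring results? The product `CS[C@:6]1(C)[CH2:2][CH:8]=[N:3][CH2:7]1` is a five-membered ring of C6, C7, N3, C8 and C2, with a double bond between N3 and C8 and no formal charge. C6 is a stereocentre as drawn.

Barriers are heights above the separated molecules; the geometries are those optimised in the gas phase, and a solvent model enters by single-point energies on them; the level is B3LYP-D3(BJ)/def2-SVP throughout, and the kind of energy is electronic. In the gas phase this step's barrier is 5.2 kcal/mol; in a conductor-like polarizable continuum model of acetonitrile it is 7.6 kcal/mol: the change of medium shifts the barrier by +2.4 kcal/mol. Among the steps counted for the class, 166 in all, the shifts centre on a median of +1.8 kcal/mol, with eight of ten inside +0.8 kcal/mol to +2.7 kcal/mol; this step belongs to those counted and lies within that span. For a further step that belongs to this class, add 1.8 kcal/mol to its barrier in the gas phase to estimate the one in the conductor-like model of acetonitrile; the margin on that is 1.0 kcal/mol (so far does the span reach from its median); what the margin covers is the shift's spread among the counted steps, not a model's error; at 1.0 kcal/mol the margin is over half of the median's 1.8 kcal/mol: the rule says which way the barrier shifts rather than how far. Carried out on this step, the rule gives 5.2 kcal/mol plus 1.8 kcal/mol, that is 7.0 kcal/mol, and the calculation in the conductor-like model of acetonitrile has 7.6 kcal/mol, and that leaves 0.6 kcal/mol, inside the margin; with nothing added the gap would be 2.4 kcal/mol.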